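Exam question: how far does the barrier of the step `Clc1ccc([N:7]=[N+:6]=[N-:5])cc1.CO/[CH:2]=[CH:1]/C=O>>CO[C@H:2]1[N:7](c2ccc(Cl)cc2)[N:6]=[N:5][C@@H:1]1C=O` differ from one level of theory to another when the structures all come from one optimisation?

Two bonds have to be made: N7-C2 forms and N5-C1 forms. As drawn, no bond breaks outright. C2-C1 drops to a single bond, and N7-N6 drops to a single bond. N7 carries the chlorophenyl ring, C2 the methoxy group and C1 the aldehyde group. The new ring of the product holds N7, N6, N5, C1 and C2.

The step drawn here, read from left to right, is a 1,3-dipolar cycloaddition of an azide to an alkene.

The saddle point was optimised at B3LYP-D3(BJ)/def2-SVP, and so were the minima on both sides. At the saddle point the reacting atoms form a ring of five atoms, and the arrangement is s-cis: the oxygen of the carbonyl group on C1 lies on the same side of its bond to C1 as the double bond C2-C1. Every other level here is a single point on those structures, with no new optimisation.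

What does going to B3LYP-D3(BJ)/def2-TZVP do to the barrier, and what does going to M06-2X/6-31G(d) do? How high is the barrier at each level?

The setting, unless another is named: electronic energy, B3LYP-D3(BJ)/def2-SVP, the gas phase, with a barrier measured from the separated molecules.

The first shift is a change of basis set alone. With B3LYP-D3(BJ)/def2-SVP as the reference, B3LYP-D3(BJ)/def2-TZVP//B3LYP-D3(BJ)/def2-SVP gives a barrier, counted from the separated molecules, that is 5.4 kcal/mol higher, in electronic energy in the gas phase. The second shift changes functional and basis set at once. With B3LYP-D3(BJ)/def2-SVP as the reference, M06-2X/6-31G(d)//B3LYP-D3(BJ)/def2-SVP gives a barrier, counted from the separated molecules, that is 3.3 kcal/mol higher, in electronic energy in the gas phase.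

Now the barriers themselves, in the same order, with the geometry's own level at the head. The step has a 13.4 kcal/mol barrier in electronic energy above the separated molecules at B3LYP-D3(BJ)/def2-SVP in the gas phase. The first single point yields an 18.8 kcal/mol barrier in electronic energy above the separated molecules at B3LYP-D3(BJ)/def2-TZVP//B3LYP-D3(BJ)/def2-SVP in the gas phase. The second single point yields a 16.7 kcal/mol barrier in electronic energy above the separated molecules at M06-2X/6-31G(d)//B3LYP-D3(BJ)/def2-SVP in the gas phase.

And what separates the two sides of the step once the ring is closed? The optimised structures themselves have a reaction energy that comes to -20.3 kcal/mol in electronic energy between the separate, relaxed molecules of the two sides at B3LYP-D3(BJ)/def2-SVP in the gas phase. For the first single point, the calculation has a reaction energy that comes to -12.9 kcal/mol in electronic energy between the separate, relaxed molecules of the two sides at B3LYP-D3(BJ)/def2-TZVP//B3LYP-D3(BJ)/def2-SVP in the gas phase. The second single point yields a reaction energy that comes to -28.8 kcal/mol in electronic energy between the separate, relaxed molecules of the two sides at M06-2X/6-31G(d)//B3LYP-D3(BJ)/def2-SVP in the gas phase. Outside that comparison, ωB97M-V/def2-TZVP, which benchmarks usually find more accurate, gives this step a barrier of 20.1 kcal/mol and a reaction energy of -24.5 kcal/mol on the same geometries.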